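Student: Which bonds have to be made and broken in `[CH:9]#[N+:3][O-:5].N#CC[N:6]=[CH2:1]>>N#CC[N:6]1[CH:9]=[N:3][O:5][CH2:1]1`, and what does the calculation say about its two sides?

Tutor: Two bonds have to be made, C9-N6 and O5-C1, while the multiple bonds C9-N3 and N6-C1 each give up one of their bonds. As drawn, from left to right, this step is a 1,3-dipolar cycloaddition of a nitrile oxide to an imine. On the left stand two molecules. The first, `[CH:9]#[N+:3][O-:5]`, is the parent nitrile oxide: C9 carries a single hydrogen, N3 a formal positive charge and O5 a formal negative charge, and C9-N3 is drawn as a triple bond. The second, `[CH2:1]=[N:6]CC#N`, is the imine: N6 is double-bonded to C1, a methylene end, and carries a cyanomethyl group. On the right stands one molecule, `N#CC[N:6]1[CH:9]=[N:3][O:5][CH2:1]1`, with a five-membered ring of C9, N3, O5, C1 and N6. In it C9-N3 is a double bond, N6-C1 drops to a single bond, and the formal charges on N3 and O5 are gone.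

Both reaction energies are taken between the separate, relaxed molecules of the two sides, the reactant side's energy being taken off the product side's; in this class two molecules become one; a single level serves throughout, B3LYP-D3(BJ)/def2-SVP in the gas phase, for geometries and harmonic frequencies too; free energies are for ideal gases at 298.15 K, each species at 1 atm. This step's reaction energy is -40.0 kcal/mol in electronic energy and -23.3 kcal/mol in free energy: a correction of +16.7 kcal/mol. Two molecules end as one, so free motion has turned into vibration: the entropy term alone comes to +13.0 kcal/mol; the rest of the correction, +3.7 kcal/mol, is zero-point energy and thermal enthalpy. Whatever the class, over 22,021 computed steps in which two molecules become one, the largest with 28 non-hydrogen atoms, +18.1 kcal/mol is the median correction, and from +16.1 kcal/mol to +19.7 kcal/mol lie four in five; without a class to go by, the estimate is the electronic reaction energy plus 18.1 kcal/mol, give or take 2.0 kcal/mol. That margin comes from the classes counted, most of them cycloadditions, and does not hold for every class: many steps that join two molecules add only about 15 kcal/mol. Among 74 counted steps of this class the median correction is +17.5 kcal/mol; +16.3 kcal/mol to +18.8 kcal/mol holds four in five; the step told here stands inside that range. Knowing the class sharpens the estimate: add 17.5 kcal/mol to the electronic reaction energy of a further step to reach the one in free energy, margin 1.3 kcal/mol (how far that range reaches from its median); what the margin covers is the correction's spread, not the error of a reaction energy. Here the rule by the count of molecules yields -21.9 kcal/mol and the calculation -23.3 kcal/mol: a gap of 1.4 kcal/mol, inside that rule's margin of 2.0 kcal/mol. By the class's rule the estimate is -40.0 kcal/mol plus 17.5 kcal/mol, or -22.5 kcal/mol: a gap of 0.8 kcal/mol to the computed -23.3 kcal/mol, inside that rule's margin of 1.3 kcal/mol; on this step the class's rule is the closer of the two.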